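Three bonds have to be made or broken in `ClC[C:8](CCl)=[O+:3][O-:4].[OH2:9]>>ClC[C:8](CCl)([O:3][OH:4])[OH:9]`: C8-O9 and O4-H9 form, and O9-H9 breaks.

As drawn, from left to right, this step is a gas-phase addition of the O-H bond of a single water or alcohol molecule across a carbonyl oxide.

Which molecule brings which atoms? The carbonyl oxide `[O-:4][O+:3]=[C:8](CCl)CCl` brings C8, O3 and O4. As drawn, C8 is double-bonded to O3 and O3 is single-bonded to O4. The formal charges stand on these two oxygens: plus on O3, minus on O4. The water molecule `[OH2:9]` brings O9 and H9. O9 carries two hydrogens, and H9 is the one that moves.

What sits on the reacting carbon? Besides O3, C8 bears two chloromethyl groups, and these two groups are identical. Each is joined to C8 through its methylene carbon, and its chlorine stands on that methylene carbon, one carbon away from C8. C8 carries no hydrogen. O4 is the terminal atom of the carbonyl oxide, and O3 has C8 and O4 as its only neighbours.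

Where do the two new bonds end? The chain C8, O3, O4 has C8 and O4 as its two ends, and each end receives one atom of water. O9 becomes attached to C8. H9 leaves O9 and ends on O4. The other hydrogen of water stays on O9, which is a hydroxy group on C8 in the product.

What does the product look like? In `[OH:4][O:3][C:8]([OH:9])(CCl)CCl`, C8 has four neighbours where it had three: O3, O9 and the two methylene carbons. C8-O3 drops to a single bond. O3 remains joined to O4, and O4 now carries the former H9, which makes a hydroperoxy group on C8. Both formal charges are gone, and the product is drawn with no charge on any atom. No bond to either chloromethyl group forms or breaks, so C8 ends up bearing four groups: hydroxy, hydroperoxy and two chloromethyl.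

Energies are electronic, at B3LYP-D3(BJ)/def2-SVP in the gas phase, counted from the complex of the two partners; how far a bond has come means the share made of its change in Wiberg bond order between the path's two ends. 7.5 kcal/mol is the barrier, -35.1 kcal/mol the reaction energy. The saddle point has C8-O9 at 2.02 Å (bond order 0.33), O4-H9 at 1.50 Å (bond order 0.26) and O9-H9 at 1.06 Å (bond order 0.63). At the saddle point the three forming and breaking bonds have come 25% of their way on the mean; its class, 79 steps computed alike, has a median of 27%, with eight of ten from 20% to 32%: this step lies inside that span. Of these steps the half with a reaction energy of -31.0 kcal/mol or under has its saddle points at a median of 23%, the other half at 29%: in this class the bonds have come less far at the saddle points of the more downhill steps; this step is of the more downhill half. Three classes computed alike, in the order of their median reaction energies, each with that median and with the median of how far the bonds have come at its saddle points: a 1,3-dipolar cycloaddition of a nitrile imine to a nitrile, 63 steps: -79.2 kcal/mol, 17%; this step's class, 79 steps: -31.0 kcal/mol, 27%; a Diels-Alder reaction of an azine with an alkene, 422 steps: -5.7 kcal/mol, 42%. Within 7 points of the median of this step's class: there lie eight of ten or more of its steps, and so much a next step of the class has to allow for; less far the more downhill that next step is. At the more reliable ωB97M-V/def2-TZVP the median reaction energy for the Diels-Alder reaction of an azine with an alkene would be about -12 kcal/mol in place of -5.7 kcal/mol.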